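The forecaster thought first of what the two drawn molecules would have to do to each other. The step as drawn runs `Cl[C:4]1=[CH:6]C[CH:2]=[CH:5]1.COC(=O)[C:3](OC(C)=O)=[CH2:8]>>COC(=O)[C@:3]1(OC(C)=O)[C@H:6]2C[C@H:2]([CH:5]=[C:4]2Cl)[CH2:8]1`. As drawn, from left to right, this step is a Diels-Alder reaction. Partner A is `Cl[C:4]1=[CH:6]C[CH:2]=[CH:5]1`, which bears C2, C4, C5 and C6, and partner B is `[CH2:8]=[C:3](OC(C)=O)C(=O)OC`, which bears C3 and C8.

What can be read off before any number? Partner A is a five-membered ring with chlorine on C4, and C6 and C2 are the ends of its diene. Partner B carries the ester group and the acetoxy group on C3, and C8 is a methylene end. The bonds C6-C3 and C2-C8 form. C4-C5 rises to a double bond, while C6-C4, C5-C2 and C3-C8 each drop to a single bond.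

What, then, should the barrier be? The forecaster reasoned that the ester group would activate the alkene. It thought that the acetoxy group on the same carbon would partly cancel this activation. The ring of partner A should hold the ends of the diene ready, and the chlorine should perturb them only a little. The forecaster concluded that the two groups on C3 would cost some height on the barrier.

And the two distances? The forecaster argued that the loaded carbon C3 would be the harder one to approach. It expected the saddle point to have C2-C8 clearly shorter than C6-C3. Both bonds should still be distant from their final lengths, and the diene should be only slightly distorted. The forecaster concluded that the transition state would be early.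

How many climbs lie between the two sides? The path has a single stage. How high is that climb? Unless something else is named, an energy here is an electronic energy at ωB97M-V/def2-TZVP on geometries from B3LYP-D3(BJ)/def2-SVP in the gas phase and a barrier is counted from the separated molecules. The path computed for this step runs through the endo saddle point. The calculation gives a 17.8 kcal/mol barrier at ωB97M-V/def2-TZVP//B3LYP-D3(BJ)/def2-SVP in the gas phase, in electronic energy, above the separated molecules. The blind forecast of 18.5 kcal/mol for the barrier in electronic energy above the separated molecules at ωB97M-V/def2-TZVP//B3LYP-D3(BJ)/def2-SVP in the gas phase came out 0.7 kcal/mol too high, which counts as a hit.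

And the other end of the path? The product `COC(=O)[C@@]1(OC(C)=O)C[C@H]2C=C(Cl)[C@@H]1C2` lies at a reaction energy of -33.7 kcal/mol at ωB97M-V/def2-TZVP//B3LYP-D3(BJ)/def2-SVP in the gas phase, in electronic energy, between the separate, relaxed molecules of the two sides.

Now the question of distance, one new bond at a time. The finished C6-C3 bond shows a C6-C3 distance of 1.58 Å at the product end of the path. At the saddle point the same two atoms stand at a C6-C3 distance of 2.46 Å at the transition state. The forecast of 2.55 Å for C6-C3 came out 0.09 Å too long, which counts as a hit. Across C2-C8 the optimised structures have a C2-C8 distance of 1.56 Å at the product end of the path and a C2-C8 distance of 2.01 Å at the transition state. The forecast of 2.15 Å for C2-C8 came out 0.14 Å too long, which counts as a hit.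

What has to be known next is how the frontier orbitals of the two partners stand. Partner A brings the HOMO of partner A at -6.2 eV at B3LYP-D3(BJ)/def2-SVP and the LUMO of partner A at -0.9 eV at B3LYP-D3(BJ)/def2-SVP. Partner B brings the HOMO of partner B at -7.3 eV at B3LYP-D3(BJ)/def2-SVP and the LUMO of partner B at -1.4 eV at B3LYP-D3(BJ)/def2-SVP. The gap from the HOMO of partner A to the LUMO of partner B at B3LYP-D3(BJ)/def2-SVP, 4.8 eV, is smaller than the gap from the HOMO of partner B to the LUMO of partner A at B3LYP-D3(BJ)/def2-SVP, 6.4 eV.

Does charge cross between the partners? By bond order is meant the Wiberg bond order in the IAO basis, by charge the IAO charge, at B3LYP-D3(BJ)/def2-SVP. Partner A has given up 0.12 e of charge at the transition state, and partner B has taken up 0.12 e of charge at the transition state.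

The old bonds of the two partners come next. In partner A the saddle point shows a bond order of 1.38 for C4-C5 at the transition state, a bond order of 1.45 for C6-C4 and a bond order of 1.36 for C5-C2. Partner B shows a bond order of 1.37 for C3-C8.

How far have the new bonds come? Here the calculation has a bond order of 0.25 for C6-C3 and a bond order of 0.50 for C2-C8. C6-C3 stands at 27% of its change in bond order, and C2-C8 stands at 51% of its change in bond order. The two forming bonds have made 39% of their change in bond order on average. The saddle point also carries a synchronicity of 0.69 at the transition state. The blind forecast that the transition state would be early holds: the saddle point is early.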